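Let me read what is drawn. The nitrone is `CC/[CH:5]=[N+:6](/C)[O-:2]` and the alkene is `C[C:4](C(=O)C(F)(F)F)=[CH2:8]`. C5 is the carbon doubly bonded to N6. It carries an ethyl group and one hydrogen. N6 carries a methyl group and a formal positive charge. O2 sits on N6 with a formal negative charge. The three-atom unit therefore has C5 and O2 as its two ends.

Now the alkene. C8 is a bare methylene end with two hydrogens. C4 has no hydrogen at all. It carries a methyl group and a trifluoroacetyl group, whose carbonyl carbon is bonded directly to C4.

Here is the fork. Each end of the three-atom unit must find one alkene carbon, and I see two ways to pair them. One pairing is `CC/[CH:5]=[N+:6](/C)[O-:2].C[C:4](C(=O)C(F)(F)F)=[CH2:8]>>CC[C@@H:5]1[N:6](C)[O:2][C@:4](C)(C(=O)C(F)(F)F)[CH2:8]1`: C5-C8 forms and O2-C4 forms, and the substituted carbon C4 ends up on oxygen. The other pairing is `CC/[CH:5]=[N+:6](/C)[O-:2].C[C:4](C(=O)C(F)(F)F)=[CH2:8]>>CC[C@@H:5]1[N:6](C)[O:2][CH2:8][C@@:4]1(C)C(=O)C(F)(F)F`: C5-C4 forms and O2-C8 forms, and C4 ends up on carbon. Either way a ring of five atoms closes. Each pairing also comes in two shapes, exo and endo. In the endo shape the trifluoroacetyl group points to the side of the dipole's middle atom, and in the exo shape it points away. That makes four paths: the exo substituted carbon at oxygen path, the endo substituted carbon at oxygen path, the endo substituted carbon at carbon path and the exo substituted carbon at carbon path. All four start from the same two molecules.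

What would a forecaster working from the structures expect? The forecaster reasoned that the alkene should be strongly electron-poor and that the nitrone should act as the electron-rich partner. It reasoned that C8 would be the more polarised end. The forecaster expected that C5 would bond to C8 and that O2 would close onto C4. It reasoned that C5 on C4 would bring the ethyl-bearing carbon against the methyl group and the trifluoroacetyl group on C4. Both paths with C5-C4 should lie above the other two. The forecaster argued that exo should lie below endo in each pair because the trifluoroacetyl group would press on the methyl group on N6.

Now the energies. Unless the sentence names something else, read every energy as electronic energy at ωB97M-V/def2-TZVP on geometries from B3LYP-D3(BJ)/def2-SVP in the gas phase and every barrier as measured from the separated molecules. The blind forecast that the barriers would rise in the order the exo substituted carbon at oxygen path, the endo substituted carbon at oxygen path, the exo substituted carbon at carbon path and the endo substituted carbon at carbon path does not hold: in rising order of the barrier in electronic energy above the separated molecules at ωB97M-V/def2-TZVP//B3LYP-D3(BJ)/def2-SVP in the gas phase: the endo substituted carbon at carbon path, 6.3 kcal/mol, and the endo substituted carbon at oxygen path, 6.8 kcal/mol, about the same; the exo substituted carbon at carbon path, 10.3 kcal/mol; the exo substituted carbon at oxygen path, 11.4 kcal/mol.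

I put the two endo paths side by side. The barrier in electronic energy above the separated molecules at ωB97M-V/def2-TZVP//B3LYP-D3(BJ)/def2-SVP in the gas phase of the endo substituted carbon at oxygen path and that of the endo substituted carbon at carbon path lie 0.5 kcal/mol apart, which counts as about the same. The endo substituted carbon at carbon path and the endo substituted carbon at oxygen path lie too close to name a winner. Then I set each exo path beside the endo substituted carbon at carbon path. The barrier in electronic energy above the separated molecules at ωB97M-V/def2-TZVP//B3LYP-D3(BJ)/def2-SVP in the gas phase of the endo substituted carbon at carbon path lies 4.0 kcal/mol below that of the exo substituted carbon at carbon path. The barrier in electronic energy above the separated molecules at ωB97M-V/def2-TZVP//B3LYP-D3(BJ)/def2-SVP in the gas phase of the endo substituted carbon at carbon path lies 5.1 kcal/mol below that of the exo substituted carbon at oxygen path.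

Now I go inside the saddle points, and I fix my terms: the bond orders are of Wiberg's kind, in the IAO basis and the charges are IAO charges, at B3LYP-D3(BJ)/def2-SVP. I take the pairing with O2 on C4. The two structures show C5-C8 at 2.03 Å and O2-C4 at 2.33 Å at the transition state of the exo substituted carbon at oxygen path, and C5-C8 at 2.01 Å and O2-C4 at 2.42 Å at the transition state of the endo substituted carbon at oxygen path. At the transition state of the exo substituted carbon at oxygen path, C5-C8 is further along than O2-C4, and C5-C8 is further along than O2-C4 at the transition state of the endo substituted carbon at oxygen path. The transition state of the exo substituted carbon at oxygen path is early, and the transition state of the endo substituted carbon at oxygen path is early.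

Now the pairing with C5 on C4. Here the structures show C5-C4 at 2.44 Å and O2-C8 at 1.80 Å at the transition state of the exo substituted carbon at carbon path, and C5-C4 at 2.56 Å and O2-C8 at 1.72 Å at the transition state of the endo substituted carbon at carbon path. At the transition state of the exo substituted carbon at carbon path, C5-C4 is less advanced than O2-C8, and O2-C8 is further along than C5-C4 at the transition state of the endo substituted carbon at carbon path. The transition state of the exo substituted carbon at carbon path is central, and the transition state of the endo substituted carbon at carbon path is central.

What charge do the two ends of the nitrone carry at these saddle points? In rising order of the charge on C5 at the transition state: the endo substituted carbon at oxygen path, -0.02 e, and the exo substituted carbon at oxygen path, -0.02 e, about the same; the exo substituted carbon at carbon path, 0.01 e, and the endo substituted carbon at carbon path, 0.02 e, about the same. In rising order of the charge on O2 at the transition state: the endo substituted carbon at oxygen path, -0.41 e, and the exo substituted carbon at oxygen path, -0.41 e, about the same; the exo substituted carbon at carbon path, -0.38 e, and the endo substituted carbon at carbon path, -0.36 e, about the same.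

I turn to the finished rings. In rising order of the reaction energy in electronic energy between the separate, relaxed molecules of the two sides at ωB97M-V/def2-TZVP//B3LYP-D3(BJ)/def2-SVP in the gas phase: the endo substituted carbon at oxygen path, -31.2 kcal/mol, and the exo substituted carbon at oxygen path, -30.3 kcal/mol, about the same; the endo substituted carbon at carbon path, -26.5 kcal/mol, and the exo substituted carbon at carbon path, -25.6 kcal/mol, about the same.

Does the reaction energy go along with the barrier here?

Among the four paths, in two of the three pairs that differ in both, the lower barrier in electronic energy above the separated molecules at ωB97M-V/def2-TZVP//B3LYP-D3(BJ)/def2-SVP in the gas phase goes with the higher reaction energy between the separate, relaxed molecules of the two sides, in the other one with the lower: the two do not go one way together; in two further pairs the barrier differs though the reaction energy does not.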